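`CC(C)(C)[C:8](=O)[O:7]/[C:5](C)=[N:2]/C`

A tert-butyl group sits on the carbonyl carbon C8, a methyl group sits on C5, and another methyl group sits on N2, in the step `CC(C)(C)[C:8](=O)[O:7]/[C:5](C)=[N:2]/C>>CC(C)(C)[C:8](=O)[N:2](C)[C:5](C)=[O:7]`. The step drawn here, read from left to right, is a Mumm rearrangement.

What is the reactant? In `C/[N:2]=[C:5](\C)[O:7][C:8](=O)C(C)(C)C` four labelled atoms make an open chain. C8 is singly bonded to O7, O7 is singly bonded to C5, and C5 is doubly bonded to N2. C8 also carries a carbonyl oxygen without a label. O7 links two carbons, C5 and C8. N2 has two neighbours, C5 and its methyl group, and holds no acyl group.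

Which bonds change? The N2-C8 bond forms and the O7-C8 bond breaks. In the same step, C5-O7 rises to a double bond and C5-N2 drops to a single bond. The acyl unit built on C8, with its tert-butyl group, passes from O7 to N2 along the chain.

What is new in the product? `C[C:5](=[O:7])[N:2](C)[C:8](=O)C(C)(C)C` is an imide. N2 now bears three carbons: its methyl carbon, C5 and C8. O7 is now a carbonyl oxygen on C5, which keeps its methyl group.

What stays as drawn? The two structures are isomers, with no atom gained or lost. Neither of them holds a ring. The tert-butyl group, both methyl groups and the carbonyl oxygen on C8 appear unchanged on both sides, and no hydrogen changes its place.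

Counted from the reactant at its lowest located minimum: electronic energies, gas phase, geometries from B3LYP-D3(BJ)/def2-SVP throughout. The barrier of this step: 18.0 kcal/mol at B3LYP-D3(BJ)/def2-SVP; 17.8 kcal/mol at B3LYP-D3(BJ)/def2-TZVP; the move, -0.2 kcal/mol. Its class, 39 steps computed alike, has a median of 0.0 kcal/mol for that change, with eight of ten from -0.5 kcal/mol to +0.5 kcal/mol: this step lies inside that span. Between B3LYP-D3(BJ)/def2-SVP and B3LYP-D3(BJ)/def2-TZVP the class's median move is small, 0.0 kcal/mol: on a next step of this class computed alike it is the allowance that counts: 0.5 kcal/mol around the barrier at B3LYP-D3(BJ)/def2-SVP with the median added, as in eight of ten or more of these steps. For this step too the sum came within the allowance: 18.0 kcal/mol, 0.2 kcal/mol from its barrier at B3LYP-D3(BJ)/def2-TZVP.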